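The ring of atoms in which the bonds change, for `CC(C)/[CH:5]=[S+:3]/[O-:1].Clc1cccc([CH:2]=[CH2:7])c1>>CC(C)[C@H:5]1[S:3][O:1][C@@H:2](c2cccc(Cl)c2)[CH2:7]1`: at the saddle point it is O1, S3, C5, C7 and C2, five reacting atoms, and the shape there is endo. As drawn, from left to right, this step is a 1,3-dipolar cycloaddition of a sulfine (a thiocarbonyl oxide) to an alkene. This sulfine has two forms, and this step starts from the one with the larger group on carbon across from the oxygen; its barrier and reaction energy count from that form alone.

Partners as drawn, for later me. The sulfine is `CC(C)/[CH:5]=[S+:3]/[O-:1]`. C5 carries one hydrogen and an isopropyl group and is double-bonded to S3. S3 holds the formal plus charge and is singly bonded to O1, which holds the formal minus charge. The alkene is `[CH2:7]=[CH:2]c1cccc(Cl)c1`. C2 and C7 share its double bond. C7 is the methylene end, with two hydrogens. C2 carries one hydrogen and a benzene ring, and on that ring the chlorine stands meta to the vinyl group.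

Now the bond changes. Two bonds form, C5-C7 and O1-C2. Each one joins an end of the sulfine's three-atom chain to an end of the alkene: C5 goes to the methylene end C7, and O1 goes to C2, the carbon with the benzene ring. C5-S3 drops to a single bond, and C7-C2 drops to a single bond.

The product is `CC(C)[C@@H:5]1[CH2:7][C@H:2](c2cccc(Cl)c2)[O:1][S:3]1`: a new five-membered ring with sulfur and oxygen next to each other, and no formal charges left. C5 now bears the new bond to C7 and C2 the new bond to O1, and both are drawn as stereocentres.

In this class two molecules meet at the saddle point; its barriers here are measured from the separated molecules, at B3LYP-D3(BJ)/def2-SVP, on that level's own geometries and harmonic frequencies, each gas ideal at 1 atm, 298.15 K. A free energy of activation holds more than the electronic barrier: the changes in zero-point energy and thermal enthalpy, and the entropy change times minus the temperature. This step has an electronic barrier of 3.5 kcal/mol; in free energy it stands at 18.6 kcal/mol: a correction of +15.1 kcal/mol. At the saddle point the two partners travel and tumble as one body; the free motion that is lost shows in the entropy term, +14.2 kcal/mol by itself. 491 steps counted for the class: a median correction of +14.9 kcal/mol, four in five between +14.0 kcal/mol and +15.8 kcal/mol; this step's correction lies inside that range. With only the electronic barrier of a further step in hand: add 14.9 kcal/mol, keep 0.9 kcal/mol as margin; at least four of five counted steps lay inside. Here: 3.5 kcal/mol plus 14.9 kcal/mol makes 18.4 kcal/mol, against 18.6 kcal/mol computed: 0.2 kcal/mol apart, inside the margin. Oxidised sulfur needs a larger basis than def2-SVP. This step's electronic barrier is better taken from ωB97M-V/def2-TZVP, which on the same geometries gives 15.3 kcal/mol.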